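Look at this reaction and read it from left to right: `O=[C:4]=[CH:6]Cl.O=[N+]([O-])c1cccc([CH:9]=[O:5])c1>>O=[N+]([O-])c1cccc([C@@H:9]2[C@@H:6](Cl)[C:4](=O)[O:5]2)c1`. Which bonds have to be made, and which broken? C6-C9 and C4-O5 are the two new bonds, and each joins one molecule to the other. C6-C4 drops to a single bond, and C9-O5 drops to a single bond as well. No atom leaves either molecule. C4, C6, C9 and O5 close a four-membered ring in the product, with the chlorine on C6 and the nitrophenyl ring on C9.

As drawn, from left to right, this step is a [2+2] cycloaddition of a ketene with a carbonyl compound to a beta-lactone.

What do you want to know about this step? How high is its barrier, what is its reaction energy, and how far do those two numbers differ from level to level?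

The saddle point and the minima on both sides were optimised at B3LYP-D3(BJ)/def2-SVP, and each other level you meet today is a single point on those structures. The level is B3LYP-D3(BJ)/def2-SVP in the gas phase and the energies are given in electronic energy, unless something else is named; a barrier is counted from the separated molecules. Start with the level of the optimisation. The calculation finds a barrier of 10.4 kcal/mol in electronic energy above the separated molecules at B3LYP-D3(BJ)/def2-SVP in the gas phase. For the step as a whole, it has a reaction energy of -33.1 kcal/mol in electronic energy between the separate, relaxed molecules of the two sides at B3LYP-D3(BJ)/def2-SVP in the gas phase.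

Now change the basis set alone. What becomes of those two numbers? On the same geometries you get a barrier of 12.7 kcal/mol in electronic energy above the separated molecules at B3LYP-D3(BJ)/def2-TZVP//B3LYP-D3(BJ)/def2-SVP in the gas phase. Beside it stands a reaction energy of -27.7 kcal/mol in electronic energy between the separate, relaxed molecules of the two sides at B3LYP-D3(BJ)/def2-TZVP//B3LYP-D3(BJ)/def2-SVP in the gas phase. And the shift? In electronic energy in the gas phase, the change from B3LYP-D3(BJ)/def2-SVP to B3LYP-D3(BJ)/def2-TZVP//B3LYP-D3(BJ)/def2-SVP raises the barrier, counted from the separated molecules, by 2.3 kcal/mol.

Next, take another functional with another basis set. Here you get a barrier of 15.1 kcal/mol in electronic energy above the separated molecules at M06-2X/6-31G(d)//B3LYP-D3(BJ)/def2-SVP in the gas phase. The same structures also come out with a reaction energy of -38.0 kcal/mol in electronic energy between the separate, relaxed molecules of the two sides at M06-2X/6-31G(d)//B3LYP-D3(BJ)/def2-SVP in the gas phase. Again, ask for the shift. In electronic energy in the gas phase, the change from B3LYP-D3(BJ)/def2-SVP to M06-2X/6-31G(d)//B3LYP-D3(BJ)/def2-SVP raises the barrier, counted from the separated molecules, by 4.6 kcal/mol.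

Two levels remain, and they share one functional and differ in basis set. Take them in turn, the same way as before. The first of the pair delivers a barrier of 17.2 kcal/mol in electronic energy above the separated molecules at ωB97X-D/6-311+G(d,p)//B3LYP-D3(BJ)/def2-SVP in the gas phase. Its companion number is a reaction energy of -34.5 kcal/mol in electronic energy between the separate, relaxed molecules of the two sides at ωB97X-D/6-311+G(d,p)//B3LYP-D3(BJ)/def2-SVP in the gas phase. In electronic energy in the gas phase, the change from B3LYP-D3(BJ)/def2-SVP to ωB97X-D/6-311+G(d,p)//B3LYP-D3(BJ)/def2-SVP raises the barrier, counted from the separated molecules, by 6.8 kcal/mol.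

And the second of the pair? For the saddle point, you read a barrier of 17.6 kcal/mol in electronic energy above the separated molecules at ωB97X-D/def2-TZVP//B3LYP-D3(BJ)/def2-SVP in the gas phase. For the whole step, you read a reaction energy of -33.3 kcal/mol in electronic energy between the separate, relaxed molecules of the two sides at ωB97X-D/def2-TZVP//B3LYP-D3(BJ)/def2-SVP in the gas phase. In electronic energy in the gas phase, the change from B3LYP-D3(BJ)/def2-SVP to ωB97X-D/def2-TZVP//B3LYP-D3(BJ)/def2-SVP raises the barrier, counted from the separated molecules, by 7.2 kcal/mol.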